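The groups that sit next to the metal are read from the drawing `[Rh+2:6]<-1<-2<-3<-4([O:2]C(=[O:5])C(C)(C)C)(<-[n:4]5c([NH:7]c6cccc(OC)c6)nccc5-c5csc[cH:3]5)<-[c]5([c-]1([c]4([c]3([c]52C)C)C)C)C>>[Rh+2:6]<-1<-2<-3<-4<-5(<-[O:2]=C([OH:5])C(C)(C)C)(<-[c]6([c]1([c]2([c-]4([c]36C)C)C)C)C)[c:3]1c(csc1)-c1ccnc([n:4]51)[NH:7]c1cc(OC)ccc1`. The step is a carbon-hydrogen cleavage at rhodium in which a bound carboxylate takes the hydrogen. An arrow shows a ligand atom that lends electrons to the metal, and neighbouring carbons with arrows are held side-on as one unit. A neural network potential named OrbMol v2 gave both energies and geometries. In the starting complex Rh6 carries pentamethylcyclopentadienyl and pivalate. The third neighbour of Rh6 is N4, a ring nitrogen of a pyrimidine. One carbon beside N4 carries an amino nitrogen, and that nitrogen holds H7 and a phenyl ring with a methoxy group in the meta position. The other carbon beside N4 carries a thiophene ring, and C3 of that thiophene, next to the link between the rings, holds H3. On the carboxylate, O5 shares one carbon with O2, and a tertiary butyl group sits on that same carbon. As drawn, Rh6-C3 and H3-O5 form, and C3-H3 breaks. The new metal-carbon bond completes a ring made of Rh6, C3, the thiophene carbon beside it, the pyrimidine carbon and N4, while the carboxylic acid formed stays on Rh6 through O2. The whole is a singly charged cation, taken without a counterion. Just this step of the cycle was computed. The drawing leaves several matters open. How far has each bond moved at the top, does the hydrogen travel in a straight line, and what happens at the amino hydrogen H7 as the carboxylate becomes an acid? At the top Rh6-C3 measures 2.21 Å; it is 2.66 Å at the outset and 2.04 Å at the finish. C3-H3 moves from 1.09 Å at the outset to 1.32 Å at the top. H3-O5 moves from 1.33 Å at the top to 0.99 Å at the finish. The angle C3-H3-O5 measures 167° at the top. Rh6-O2 passes from 2.07 Å at the outset to 2.11 Å at the top and to 2.18 Å at the finish. The angle O2-Rh6-C3 measures 101° at the top, and the angle N4-Rh6-C3 runs from 77° at the top to 78° at the finish. The contact H7···O2 passes from 1.9 Å through 2.0 Å at the top to 2.3 Å. How tall is the climb, and where does the step end? OrbMol v2 was fitted to ωB97M-V/def2-TZVPD, and a small network taught at that level on like steps corrected the electronic energies. Electronic energies hold no zero-point energy, while a hydrogen moves in this step. Values are gas-phase electronic energy, measured from the starting minimum. The step requires a climb of 10.0 kcal/mol to the saddle point. The barrier comes from one starting conformer. The barrier starts from the form with one free carboxylate arm, not from the chelate. The step ends 4.5 kcal/mol below its start. The metallacycle with its carboxylic acid then faces a barrier of 14.5 kcal/mol for the way back.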